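`CN(C)C(=O)[C:1]1=[CH:5][CH2:4]C[CH2:8]1`

How high is the barrier of the step below, and how does its value move with the kind of energy and the level of theory?

The dimethylamide group sits on C1, a ring carbon doubly bonded to C5, and the reaction as drawn is `CN(C)C(=O)[C:1]1=[CH:5][CH2:4]C[CH2:8]1>>CN(C)C(=O)[C:1]1=[CH:8]C[CH:4]=[CH:5]1.[H][H]`. C4, next to C5, carries H4, and C8, next to C1, carries H8. A methylene group links C4 and C8 and closes the five-membered ring. The step drawn here, read from left to right, is a loss of dihydrogen from a five-membered ring (a 1,4-elimination across the ring).

H4-C4 and C8-H8 break, H4-H8 forms, C4-C5 and C1-C8 each rise to a double bond, and C5-C1 drops to a single bond. The forecaster reasoned that the two carbon-hydrogen bonds would stretch before the new hydrogen-hydrogen bond gave back much energy, and that the barrier should rest on this cost. It thought the dimethylamide group would stabilize both sides similarly. From the structures one would expect the step to cost energy overall. The forecaster reasoned that trading two carbon-hydrogen bonds for one hydrogen-hydrogen bond and a new carbon-carbon pi bond would leave the products uphill. It expected no payoff from the diene.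

Barriers are counted from the reactant at its lowest located minimum; unless something else is named they are given in electronic energy, in the gas phase, at ωB97M-V/def2-TZVP//B3LYP-D3(BJ)/def2-SVP. The calculation finds a barrier of 64.2 kcal/mol in electronic energy above the reactant at its lowest located minimum at ωB97M-V/def2-TZVP//B3LYP-D3(BJ)/def2-SVP in the gas phase. For the climb to the saddle point, the blind forecast of 61.0 kcal/mol for the barrier in electronic energy above the reactant at its lowest located minimum at ωB97M-V/def2-TZVP//B3LYP-D3(BJ)/def2-SVP in the gas phase lies 3.2 kcal/mol under the calculated value. Between the two sides of the step stands a reaction energy of 33.1 kcal/mol in electronic energy between the separate, relaxed molecules of the two sides at ωB97M-V/def2-TZVP//B3LYP-D3(BJ)/def2-SVP in the gas phase. The blind forecast of 30.0 kcal/mol for the reaction energy in electronic energy between the separate, relaxed molecules of the two sides at ωB97M-V/def2-TZVP//B3LYP-D3(BJ)/def2-SVP in the gas phase lies 3.1 kcal/mol under the calculated value.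

Zero-point energy is the energy that every vibration keeps in its lowest quantum state. With that term the step shows a barrier of 59.2 kcal/mol in electronic energy with zero-point energy above the reactant at its lowest located minimum at ωB97M-V/def2-TZVP//B3LYP-D3(BJ)/def2-SVP in the gas phase. Enthalpy comes next, with a barrier of 58.8 kcal/mol in enthalpy above the reactant at its lowest located minimum at ωB97M-V/def2-TZVP//B3LYP-D3(BJ)/def2-SVP in the gas phase. Free energy brings a barrier of 59.6 kcal/mol in free energy (harmonic, 1 atm) above the reactant at its lowest located minimum at ωB97M-V/def2-TZVP//B3LYP-D3(BJ)/def2-SVP in the gas phase. Treating the low modes differently yields a barrier of 59.6 kcal/mol in free energy (low modes after Grimme, 1 atm) above the reactant at its lowest located minimum at ωB97M-V/def2-TZVP//B3LYP-D3(BJ)/def2-SVP in the gas phase. A change of standard state then gives a barrier of 59.6 kcal/mol in free energy (low modes after Grimme, 1 M) above the reactant at its lowest located minimum at ωB97M-V/def2-TZVP//B3LYP-D3(BJ)/def2-SVP in the gas phase.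

The remaining variable is the method. On the geometries optimised at B3LYP-D3(BJ)/def2-SVP, the saddle point's and those of the minima on both sides, the barrier in electronic energy above the reactant at its lowest located minimum in the gas phase comes to 60.7 kcal/mol at B3LYP-D3(BJ)/def2-SVP, 60.8 kcal/mol at PBE0-D3(BJ)/def2-TZVP, 66.3 kcal/mol at ωB97X-D/def2-SVP and 64.2 kcal/mol at ωB97M-V/def2-TZVP. In electronic energy in the gas phase, the change from B3LYP-D3(BJ)/def2-SVP to PBE0-D3(BJ)/def2-TZVP//B3LYP-D3(BJ)/def2-SVP moves the barrier, counted from the reactant at its lowest located minimum, by 0.0 kcal/mol, which counts as about the same. In electronic energy in the gas phase, the change from B3LYP-D3(BJ)/def2-SVP to ωB97X-D/def2-SVP//B3LYP-D3(BJ)/def2-SVP raises the barrier, counted from the reactant at its lowest located minimum, by 5.5 kcal/mol.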